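`COC(=O)C[C:1]1=[CH:3][C@H:5]([B:8]2OCCO2)[CH:6]=[CH:4]1`

The molecule is built on a five-membered carbon ring. One ring carbon, C5, carries a hydrogen and the boron atom B8. The boron atom belongs to a further five-membered ring, made up with two oxygen atoms and two methylene groups. The ring neighbours of C5 are C3 and C6, each with one hydrogen. C3 is double-bonded to C1, and C6 is double-bonded to C4, which bears a hydrogen too. C1 carries a methylene group that leads on to a methyl ester group.

The reaction as drawn runs `COC(=O)C[C:1]1=[CH:3][C@H:5]([B:8]2OCCO2)[CH:6]=[CH:4]1>>COC(=O)C[C:1]1=[CH:4][C@@H:6]([B:8]2OCCO2)[CH:5]=[CH:3]1`. On the right, B8 stands on C6, the ring neighbour of its old carbon, so B8-C6 forms and B8-C5 breaks. The hydrogen on C5 stays on C5, and the hydrogen on C6 stays on C6. In the reactant C5 is the one ring carbon with four single bonds; on the right that role passes to C6. In the drawing, C5-C3 rises to a double bond and C4-C1 rises to a double bond, while C6-C4 drops to a single bond and C1-C3 drops to a single bond. The side chain on C1 and the boron ring appear unchanged on both sides.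

As drawn, from left to right, this step is a [1,5]-sigmatropic shift of a boryl group around a cyclopentadiene ring. The two sides of this step are mirror images of one molecule, which a drawing without stereo marks does not show: the step is degenerate.

Now to the path: what follows is electronic energy at B3LYP-D3(BJ)/def2-SVP in the gas phase, with each barrier counted from the minimum at the reactant end of the path, wherever nothing else is named. By bond order is meant the Wiberg bond order in the IAO basis. The path runs in one stage.

B8 has two carbons to watch, C5 and C6. What lengths and bond orders do B8-C6 and B8-C5 have on the way up? Once 3% of the stretch of the path in which the bonds change lies behind, the electronic energy at B3LYP-D3(BJ)/def2-SVP in the gas phase has come to 1.9 kcal/mol above the minimum at the reactant end of the path; B8-C6 measures 2.27 Å (bond order 0.10), B8-C5 measures 1.59 Å (0.85).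

The saddle point comes next. Where does the transition state lie? The transition state lies at 52% of the stretch of the path in which the bonds change.

The energy of that saddle point is the next thing to ask about. How high does it stand? The climb comes out as a barrier of 11.8 kcal/mol at B3LYP-D3(BJ)/def2-SVP in the gas phase, in electronic energy, above the minimum at the reactant end of the path, and as a barrier of 12.4 kcal/mol at ωB97M-V/def2-TZVP//B3LYP-D3(BJ)/def2-SVP in the gas phase, in electronic energy, above the minimum at the reactant end of the path.

The two bonds that are drawn as forming and breaking can also place the saddle point by their bond orders. Is the transition state early, central or late? At the transition state the two forming and breaking bonds stand, on average, at 49% of their change in bond order; under 40% counts as early and over 60% as late, so it is central; the per cent of the stretch measures something else, the place on the way.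

Back to B8 and its two carbons, C5 and C6. What do B8-C6 and B8-C5 show on the far side of the transition state? Once 75% of the stretch of the path in which the bonds change lies behind, the electronic energy at B3LYP-D3(BJ)/def2-SVP in the gas phase has come to 6.9 kcal/mol above the minimum at the reactant end of the path; B8-C6 measures 1.61 Å (bond order 0.78), B8-C5 measures 2.03 Å (0.22).

The point at 75% of that stretch is not the path's end: its energy stands 6.8 kcal/mol above the minimum at the product end of the path. The step has a reaction energy of 0.1 kcal/mol at B3LYP-D3(BJ)/def2-SVP in the gas phase, in electronic energy, between the minima at the two ends of the path.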